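Question: for the endo addition of `C=CC(=C)F` to `O=C1C=CC(=O)C(Br)=C1`, how high is the barrier, and in what sense of the word?

Start with the groups on the reacting atoms. In the first molecule, `F[C:4]([CH:8]=[CH2:9])=[CH2:6]`, C4 bears a fluorine and is joined to C8, while C6 and C9 are the two methylene ends. In the second, `O=C1C=C(Br)C(=O)[CH:7]=[CH:2]1`, C2 and C7 each carry one hydrogen and each sits next to a carbonyl carbon. The bromine stands on the other carbon-carbon double bond of that ring, away from the reacting atoms. The product is `O=C1C=C(Br)C(=O)[C@@H:7]2[CH2:6][C:4](F)=[CH:8][CH2:9][C@H:2]12`. C9-C2 forms and C6-C7 forms. C9-C8 drops to a single bond, C4-C6 drops to a single bond and C2-C7 drops to a single bond, while C8-C4 rises to a double bond. At the saddle point the reacting atoms make a ring of six, in the endo shape.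

What would one say from the structures alone? The forecaster reasoned that the two carbonyl groups beside C2 and C7 pull electron density away and make that bond a good acceptor. It reasoned that the bromine sharpens this further through its inductive pull. The fluorine on C4 was expected neither to help nor to hinder the four-carbon unit strongly, so the forecaster thought that the quinone would set the reactivity. The endo contact between the two molecules should, in the forecaster's view, bring the saddle point down somewhat. For the reaction energy the forecaster argued that two pi bonds would be traded for two sigma bonds in an unstrained ring, so the step should be strongly downhill.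

Before any energy, the convention: unless something else is named, an energy here is an electronic energy at ωB97M-V/def2-TZVP on geometries from B3LYP-D3(BJ)/def2-SVP in the gas phase, and a barrier is counted from the separated molecules. In that convention the calculation gives a 14.5 kcal/mol barrier in electronic energy above the separated molecules at ωB97M-V/def2-TZVP//B3LYP-D3(BJ)/def2-SVP in the gas phase. On this height, the blind forecast of 14.0 kcal/mol for the barrier in electronic energy above the separated molecules at ωB97M-V/def2-TZVP//B3LYP-D3(BJ)/def2-SVP in the gas phase was 0.5 kcal/mol too low, which counts as a hit. The product side lies at a reaction energy of -44.9 kcal/mol in electronic energy between the separate, relaxed molecules of the two sides at ωB97M-V/def2-TZVP//B3LYP-D3(BJ)/def2-SVP in the gas phase. The blind forecast of -33.0 kcal/mol for the reaction energy in electronic energy between the separate, relaxed molecules of the two sides at ωB97M-V/def2-TZVP//B3LYP-D3(BJ)/def2-SVP in the gas phase was 11.9 kcal/mol too high.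

Now the same saddle point at other levels of theory: keeping the structures of the saddle point and of the minima on both sides as B3LYP-D3(BJ)/def2-SVP gave them, the barrier in electronic energy above the separated molecules in the gas phase is 7.8 kcal/mol at B3LYP-D3(BJ)/def2-SVP, 11.5 kcal/mol at B3LYP-D3(BJ)/def2-TZVP, 14.0 kcal/mol at M06-2X/def2-TZVP, 15.7 kcal/mol at ωB97X-D/def2-TZVP and 14.5 kcal/mol at ωB97M-V/def2-TZVP. Against the level of the geometry itself, going from B3LYP-D3(BJ)/def2-SVP to B3LYP-D3(BJ)/def2-TZVP//B3LYP-D3(BJ)/def2-SVP, in electronic energy in the gas phase, raises the barrier, counted from the separated molecules, by 3.7 kcal/mol. With another functional, going from B3LYP-D3(BJ)/def2-SVP to M06-2X/def2-TZVP//B3LYP-D3(BJ)/def2-SVP, in electronic energy in the gas phase, raises the barrier, counted from the separated molecules, by 6.2 kcal/mol. With a third, going from B3LYP-D3(BJ)/def2-SVP to ωB97X-D/def2-TZVP//B3LYP-D3(BJ)/def2-SVP, in electronic energy in the gas phase, raises the barrier, counted from the separated molecules, by 7.9 kcal/mol.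

The medium comes at the end. For acetonitrile, going from the gas phase to a conductor-like polarizable continuum model of acetonitrile at B3LYP-D3(BJ)/def2-SVP, in electronic energy, lowers the barrier, counted from the separated molecules, by 1.8 kcal/mol, and going from the gas phase to the SMD (solvation model based on density) continuum model of acetonitrile at B3LYP-D3(BJ)/def2-SVP, in electronic energy, lowers the barrier, counted from the separated molecules, by 1.7 kcal/mol. For toluene, going from the gas phase to a conductor-like polarizable continuum model of toluene at B3LYP-D3(BJ)/def2-SVP, in electronic energy, moves the barrier, counted from the separated molecules, by 0.9 kcal/mol, which counts as about the same, and going from the gas phase to the SMD (solvation model based on density) continuum model of toluene at B3LYP-D3(BJ)/def2-SVP, in electronic energy, moves the barrier, counted from the separated molecules, by 0.2 kcal/mol, which counts as about the same.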